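`CC(=O)C(C)(C)[C:6]#[CH:1].C[S:9][OH:5]>>CC(=O)C(C)(C)[C:6](=[CH2:1])[S@@:9](C)=[O:5]`

`CC(C)(c1cccc(Cl)c1)[C:6]#[CH:1].C[S:9][OH:5]>>CC(C)(c1cccc(Cl)c1)[C:6](=[CH2:1])[S@@:9](C)=[O:5]`

The two reactions drawn here belong to one class: read from left to right, each is a syn addition of a sulfenic acid to an alkyne over five centres, giving the vinyl sulfoxide.

One group separates the two structures: the acetyl member bears an acetyl group at the position where the 3-chlorophenyl member bears a 3-chlorophenyl ring. In each member the alkyne is terminal. C1 is the end carbon and carries its own hydrogen; C6 is the inner alkyne carbon, and it is bonded to a quaternary carbon with two methyl groups. The changed group stands on this quaternary carbon, next to C6, and holds no reacting atom itself. In the acetyl member the alkyne is also a ketone, with the carbonyl carbon attached directly to the quaternary carbon. In the 3-chlorophenyl member a ring carbon takes that place, and the chlorine stands meta to it on the benzene ring. The partner is the same molecule in both reactions: methanesulfenic acid, with a methyl group on S9, and S9 bonded to O5, which carries H5. The bond changes are also the same. C1-H5 forms, C6-S9 forms, and O5-H5 breaks. C1-C6 is a triple bond in the alkyne and a double bond in the product, and S9-O5, as drawn, goes from a single to a double bond. Each product has a methylene end at C1, which now holds the former H5. C6 carries S9, and S9 keeps its methyl group and holds O5 as the sulfoxide oxygen. The product of the acetyl member retains the ketone, and the product of the 3-chlorophenyl member retains the chlorinated ring.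

The barriers are given in electronic energy, in the gas phase; at 1.0 kcal/mol or less a gap counts as too close to call; one set of geometries, from B3LYP-D3(BJ)/def2-SVP, serves both levels; either member's barrier starts from the separated molecules. At B3LYP/def2-SVP, the acetyl member has a barrier of 13.7 kcal/mol and the 3-chlorophenyl member one of 14.0 kcal/mol: 0.3 kcal/mol apart, and so too close to call. The acetyl member comes to a barrier of 4.8 kcal/mol at B3LYP-D3(BJ)/def2-SVP, the 3-chlorophenyl member to one of 3.2 kcal/mol; the 3-chlorophenyl member's is the lower by 1.6 kcal/mol. Between B3LYP/def2-SVP and B3LYP-D3(BJ)/def2-SVP the two barriers move by -8.9 kcal/mol (the acetyl member) and -10.8 kcal/mol (the 3-chlorophenyl member); with its sign, as the 3-chlorophenyl member's barrier less the acetyl member's, the gap reads +0.3 kcal/mol and then -1.6 kcal/mol: a move of 1.9 kcal/mol. With 274 pairs of 197 reactions of this class counted, the median size of a barrier's move is 6.4 kcal/mol, that of a gap's move 0.5 kcal/mol; 1.0 kcal/mol or less is the move of eight gaps in ten; 125 of the pairs have a gap that is called at B3LYP/def2-SVP: at B3LYP-D3(BJ)/def2-SVP the order is kept in 93 of these, turned round in 1 and too close to call in 31; this pair is one of those counted. As for a further pair of this class, carry the gap over from B3LYP/def2-SVP to B3LYP-D3(BJ)/def2-SVP unchanged and allow 1.0 kcal/mol, which covers eight cases of ten; the barriers themselves move at least twice as far: 6.4 kcal/mol in the median against 0.5 kcal/mol; none of these numbers says how accurate either level is. With 1.9 kcal/mol, the move of this pair's gap lies beyond the allowance of 1.0 kcal/mol; and an order that cannot be called at B3LYP/def2-SVP is called at B3LYP-D3(BJ)/def2-SVP: the lower barrier is the 3-chlorophenyl member's.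

How often such an estimate holds was counted on some computed cases of the class; for further cases it may hold less often.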